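The bonds that have to be made in `[CH2:3]=[CH:1][CH:9]=[O:2].C1CO[CH:5]=[CH:7]C1>>C1CO[C@H:5]2[CH2:3][CH:1]=[CH:9][O:2][C@H:7]2C1` are C3-C5 and O2-C7, and the double bonds that give way are C3-C1, C9-O2 and C5-C7. As drawn, from left to right, this step is a hetero-Diels-Alder reaction of a heterodiene with an alkene. The heterodiene is `[CH2:3]=[CH:1][CH:9]=[O:2]`, an unbranched chain of four heavy atoms: the terminal methylene C3, the vinyl carbon C1 with one hydrogen, the aldehyde carbon C9 with its hydrogen, and the carbonyl oxygen O2. It carries no substituent beyond these hydrogens. Its two ends, C3 and O2, are the atoms that take up new bonds. The alkene is `[CH:7]1=[CH:5]OCCC1`, a six-membered ring holding one oxygen and one double bond, C5-C7. The ring oxygen is bonded directly to C5, which bears one hydrogen. C7 bears one hydrogen as well and is bonded to a ring methylene. The two alkene carbons differ: C5 carries an oxygen substituent, C7 a carbon one. As drawn, C3 joins the oxygen-bearing C5, and O2 joins C7. C3-C5 forms, O2-C7 forms, and C5-C7 drops to a single bond. C3-C1 and C9-O2 each drop to a single bond, and C1-C9 rises to a double bond. The product `[CH:1]1=[CH:9][O:2][C@H:7]2CCCO[C@H:5]2[CH2:3]1` has a new six-membered ring of C5, C3, C1, C9, O2 and C7, fused to the original ring along C5-C7. C5 now bears C3 beside the ring oxygen, C7 bears O2, and both are drawn as defined stereocentres. Counted from the separated molecules: electronic energies, gas phase, geometries from B3LYP-D3(BJ)/def2-SVP throughout. 30.1 kcal/mol at M06-2X/def2-TZVP, 30.3 kcal/mol at ωB97M-V/def2-TZVP: this step's barrier moves by +0.2 kcal/mol between the two. The class's own record, 153 steps computed alike: a median move of +0.4 kcal/mol, eight of ten from 0.0 kcal/mol to +0.8 kcal/mol: this step lies inside that span. The class's median move, +0.4 kcal/mol, is small: what counts on a next step of this class computed alike is the allowance: the barrier at M06-2X/def2-TZVP with the median added came within 0.4 kcal/mol of the barrier at ωB97M-V/def2-TZVP in eight of ten or more of these steps. For this step too the sum came within the allowance: 30.5 kcal/mol, 0.2 kcal/mol from its barrier at ωB97M-V/def2-TZVP.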